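A: Take the groups in `Clc1ccc(C2([S@@H+:1][SiH2-:2])CC2)cc1>>Clc1ccc(C2([S:1][SiH3:2])CC2)cc1` one at a time. On the left, S1 has three neighbours: H1, Si2 and a ring carbon. It bears a formal positive charge. Si2 bears a formal negative charge and two hydrogens that carry no label.

B: What is the ring?

A: It has three members, all carbon. One of them also holds a benzene ring with a chlorine opposite the point of attachment.

B: And on the right?

A: S1 has two neighbours, Si2 and the ring carbon. Si2 now holds the former H1 beside its two other hydrogens. Neither atom has a formal charge any more. The rings and the chlorine are drawn alike on both sides.

B: Then which bonds are at stake?

A: Si2-H1 forms and S1-H1 breaks. H1 is the one atom that changes partners. As drawn, from left to right, this step is a shift of a hydrogen from sulfur to silicon in the Lewis adduct of a silylene with a single thiol molecule, the second half of the insertion into the S-H bond, computed in the gas phase.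

B: Before we follow H1, how are the numbers to be read?

A: Unless the sentence names something else, read every energy as electronic energy at B3LYP-D3(BJ)/def2-SVP in the gas phase and every barrier as measured from the minimum at the reactant end of the path. Likewise, charges are IAO charges and bond orders are Wiberg bond orders in the IAO basis. The path runs in one stage.

B: Between S1 and Si2, where does H1 stand near the start of the stretch in which these bonds change?

A: Once 1% of the stretch of the path in which the bonds change lies behind, the electronic energy at B3LYP-D3(BJ)/def2-SVP in the gas phase has come to 9.1 kcal/mol above the minimum at the reactant end of the path; Si2-H1 measures 2.34 Å (bond order 0.05), S1-H1 measures 1.37 Å (0.92).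

B: Where does the transition state lie?

A: 59% of the stretch of the path in which the bonds change lies before the transition state.

B: How far have the two bonds come in bond order there?

A: The two forming and breaking bonds have made 56% of their change in bond order at the transition state, on average: by that measure (under 40% early, over 60% late) it is central; where it lies on the way, in per cent of the stretch, is another measure.

B: How high is that transition state?

A: The calculation gives a 13.2 kcal/mol barrier at B3LYP-D3(BJ)/def2-SVP in the gas phase, in electronic energy, above the minimum at the reactant end of the path. Beside it stands a 17.4 kcal/mol barrier at ωB97M-V/def2-TZVP//B3LYP-D3(BJ)/def2-SVP in the gas phase, in electronic energy, above the minimum at the reactant end of the path.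

B: And H1 at that saddle point, between S1 and Si2?

A: Once 59% of the stretch of the path in which the bonds change lies behind, the electronic energy at B3LYP-D3(BJ)/def2-SVP in the gas phase has come to 13.2 kcal/mol above the minimum at the reactant end of the path; Si2-H1 measures 1.67 Å (bond order 0.52), S1-H1 measures 1.61 Å (0.45). The path goes on beyond the point at 59% of that stretch: the energy there is still 59.5 kcal/mol above the minimum at the product end of the path. For the step as a whole, the calculation has a reaction energy of -46.3 kcal/mol at B3LYP-D3(BJ)/def2-SVP in the gas phase, in electronic energy, between the minima at the two ends of the path.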